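Two bonds have to be made in `C[C:5](C)=[S+:4][O-:1].Fc1cc(F)cc([C:9]#[CH:6])c1>>C[C:5]1(C)[S:4][O:1][CH:6]=[C:9]1c1cc(F)cc(F)c1`: C5-C9 and O1-C6. As drawn, from left to right, this step is a 1,3-dipolar cycloaddition of a sulfine (a thiocarbonyl oxide) to an alkyne. On the left stands the sulfine, in which C5 carries two methyl groups and a double bond to S4, and S4 is in turn bonded to O1. S4 bears a formal positive charge and O1 a formal negative charge. The partner is a terminal alkyne: C6 carries one hydrogen atom, C9 carries a benzene ring, and a triple bond joins C6 to C9. That benzene ring has a fluorine atom at each of the two positions meta to the carbon attached to C9. On the right stands a single molecule with a ring of five atoms, read round as C5, S4, O1, C6 and C9. The new bond C5-C9 joins the carbon with the two methyl groups to the carbon with the fluorinated benzene ring. C5 has S4, C9 and the two methyl carbons as its neighbours in the product. The new bond O1-C6 joins the oxygen to the alkyne carbon that bears hydrogen, and O1 has S4 and C6 as its neighbours. No bond is drawn as broken. C5-S4 drops to a single bond. C9-C6 is drawn as a triple bond on the left and as a double bond in the ring on the right. The product carries no formal charges. One set of geometries, optimised at B3LYP-D3(BJ)/def2-SVP, serves both levels; electronic energies in the gas phase are used throughout; by reaction energy is meant the difference between the separate, relaxed molecules of the two sides. From B3LYP-D3(BJ)/def2-SVP to B3LYP-D3(BJ)/def2-TZVP this step's reaction energy goes from -57.4 kcal/mol to -38.8 kcal/mol: the reaction energy shifts by +18.6 kcal/mol. Within the class, over 679 counted steps, the same change of level shifts the reaction energy by +19.0 kcal/mol in the median, by +17.7 kcal/mol to +20.7 kcal/mol in eight of ten; among those counted, this step lies inside that span. On a further step of the class, add 19.0 kcal/mol to its reaction energy at B3LYP-D3(BJ)/def2-SVP to estimate the one at B3LYP-D3(BJ)/def2-TZVP, allowing 1.7 kcal/mol, as far as that span reaches from the median; what the margin covers is the shift's spread among the counted steps, not the error of either level. On this step: -57.4 kcal/mol plus 19.0 kcal/mol gives -38.4 kcal/mol; the value computed at B3LYP-D3(BJ)/def2-TZVP is -38.8 kcal/mol, 0.4 kcal/mol away, inside the margin.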